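What happens in this step, and how much does its barrier depend on the calculation behind it? Start with the groups at the reacting atoms in the reaction as drawn: `FC(F)(F)[C@@H]1C[C@@H:6]2[N:4]=[N:7][C@H:2]1[CH:5]=[N:9]2>>FC(F)(F)[C@@H]1C[CH:6]=[N:9][CH:5]=[CH:2]1.[N:7]#[N:4]`. The step drawn here, read from left to right, is a retro-Diels-Alder loss of dinitrogen from the bicyclic adduct of an azine and an alkene. Each of C2 and C6 is a bridgehead carbon bearing one hydrogen. Three bridges of two atoms run between them. One is N7 and N4, joined by a double bond. Another is C5 and N9, also joined by a double bond, with a hydrogen on C5 and none on N9. The third is saturated: the carbon bonded to C2 carries the trifluoromethyl group, and the carbon bonded to C6 is a methylene group. Two bonds break, C2-N7 and N4-C6, and this releases N7 and N4 as dinitrogen, a molecule with N7-N4 as its triple bond. The ring left behind has six members, with N9 as its one nitrogen. In it C2-C5 rises to a double bond, C6-N9 rises to a double bond, and N9-C5 drops to a single bond.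

Barriers from the reactant at its lowest located minimum, in electronic energy, in the gas phase, on geometries optimised at B3LYP-D3(BJ)/def2-SVP. This step's barrier reads 10.0 kcal/mol at M06-2X/def2-TZVP and 11.5 kcal/mol at ωB97M-V/def2-TZVP, a move by +1.5 kcal/mol. Over 376 steps of the class, computed alike, that change has a median of +1.3 kcal/mol; its middle eight tenths run from +1.2 kcal/mol to +1.5 kcal/mol: this step lies at the upper edge of that span. Take the barrier at M06-2X/def2-TZVP of a next step computed alike and add the median of its class; the barrier at ωB97M-V/def2-TZVP should lie within 0.2 kcal/mol of that: of the steps counted, eight of ten or more bear that out. On this step itself the barrier at M06-2X/def2-TZVP lies 1.5 kcal/mol from the one at ωB97M-V/def2-TZVP; the median added brings it to 11.3 kcal/mol, 0.2 kcal/mol away: within the allowance. The 376 steps counted include this step.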